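What sits on the reacting atoms? In the diene `[CH2:1]=[CH:2][C:9](=[CH2:4])C` a methyl group sits on C9, an inner carbon of the diene. C4 is the methylene end joined to C9, and C1 is the methylene end joined to C2, which carries a hydrogen. In the alkene `[CH2:6]=[CH:8]C(=O)N(C)C` the dimethylamide group sits on C8, and C6 is a bare methylene end.

Which bonds have to change? Two pairings are open. In the para paths C1 joins C8 and C4 joins C6, as in `C[C:9]([CH:2]=[CH2:1])=[CH2:4].CN(C)C(=O)[CH:8]=[CH2:6]>>CN(C)C(=O)[C@@H:8]1[CH2:1][CH:2]=[C:9](C)[CH2:4][CH2:6]1`. In the meta paths C1 joins C6 and C4 joins C8, as in `C[C:9]([CH:2]=[CH2:1])=[CH2:4].CN(C)C(=O)[CH:8]=[CH2:6]>>CN(C)C(=O)[C@H:8]1[CH2:4][C:9](C)=[CH:2][CH2:1][CH2:6]1`. In each case two bonds form and a six-membered ring closes. C2-C9 rises to a double bond, C1-C2 drops to a single bond, C9-C4 drops to a single bond, and C8-C6 drops to a single bond. Each pairing goes by two names, endo and exo, which gives four paths: exo para, endo meta, exo meta and endo para. In the calculation all four transition states have the reacting atoms in a ring of six atoms, and in all four the amide carbonyl is s-cis to the reacting double bond beside it.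

What might one forecast from the drawings alone? The forecaster reasoned that the methyl group on C9 would push electron density into the diene and make C4 its more nucleophilic end. It reasoned that the amide carbonyl would pull density out of the alkene and make C6 its more electrophilic end. The forecaster expected that pairing C4 with C6 would give the best polarity match, and that this would put the para paths below the meta paths. The forecaster judged that C8 would be a less electrophilic partner for C4. The forecaster thought that the carbonyl in the endo approach would gain a stabilising overlap with the diene that the exo approach would lack. The forecaster judged that this endo gain would be a smaller effect than the gap between para and meta. The forecaster expected that the barriers would rise in the order endo para, exo para, endo meta, exo meta.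

Barriers are counted from the separated molecules; unless something else is named they are given in electronic energy, in the gas phase, at ωB97M-V/def2-TZVP//B3LYP-D3(BJ)/def2-SVP. Now the four barriers. The blind forecast that the barriers would rise in the order the endo para path, the exo para path, the endo meta path and the exo meta path stays open: the calculation does not settle it: in rising order of the barrier in electronic energy above the separated molecules at ωB97M-V/def2-TZVP//B3LYP-D3(BJ)/def2-SVP in the gas phase: the endo para path, 16.4 kcal/mol, and the endo meta path, 16.6 kcal/mol, and the exo para path, 17.1 kcal/mol, and the exo meta path, 17.4 kcal/mol, about the same.

How far apart do the two endo paths lie? The barrier in electronic energy above the separated molecules at ωB97M-V/def2-TZVP//B3LYP-D3(BJ)/def2-SVP in the gas phase of the endo meta path and that of the endo para path lie 0.2 kcal/mol apart, which counts as about the same, and the endo para path and the endo meta path lie too close to name a winner. And the two para paths? The barrier in electronic energy above the separated molecules at ωB97M-V/def2-TZVP//B3LYP-D3(BJ)/def2-SVP in the gas phase of the exo para path and that of the endo para path lie 0.7 kcal/mol apart, which counts as about the same. Across the series the calculation gives a range of 1.0 kcal/mol between the lowest and the highest value of the barrier in electronic energy above the separated molecules at ωB97M-V/def2-TZVP//B3LYP-D3(BJ)/def2-SVP in the gas phase in the series.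

What do the transition states themselves look like? The measure here is the change in bond order, and the bond orders are of Wiberg's kind, in the IAO basis, at B3LYP-D3(BJ)/def2-SVP. Do the two new bonds of a path keep pace?

Begin with the exo para path: C1-C8 has covered 27% of the way to its product bond order at the transition state of the exo para path, and C4-C6 has covered 45% of the way to its product bond order. At the transition state of the exo para path, C1-C8 is less advanced than C4-C6. The two forming bonds have made 36% of their change in bond order on average at the transition state of the exo para path, with a synchronicity of 0.75 at the transition state of the exo para path.

Now the meta pairing: C1-C6 has covered 45% of the way to its product bond order at the transition state of the endo meta path, and C4-C8 has covered 28% of the way to its product bond order. C1-C6 is further along than C4-C8 at the transition state of the endo meta path. The two forming bonds have made 37% of their change in bond order on average at the transition state of the endo meta path, with a synchronicity of 0.76 at the transition state of the endo meta path.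

The exo meta path makes the same pair of bonds: C1-C6 has covered 44% of the way to its product bond order at the transition state of the exo meta path, and C4-C8 has covered 28% of the way to its product bond order. The two forming bonds have made 36% of their change in bond order on average, with a synchronicity of 0.79 at the transition state of the exo meta path.

That leaves the endo para path: C1-C8 has covered 26% of the way to its product bond order at the transition state of the endo para path, and C4-C6 has covered 45% of the way to its product bond order. At the transition state of the endo para path, C4-C6 is further along than C1-C8. The two forming bonds have made 35% of their change in bond order on average at the transition state of the endo para path, with a synchronicity of 0.73 at the transition state of the endo para path.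

Where on the way from the separated molecules to the ring do these saddle points stand? The transition state is early in all four paths.

What of the products at the far side of each path? In rising order of the reaction energy in electronic energy between the separate, relaxed molecules of the two sides at ωB97M-V/def2-TZVP//B3LYP-D3(BJ)/def2-SVP in the gas phase: the endo meta path, -47.9 kcal/mol, and the exo meta path, -47.8 kcal/mol, and the endo para path, -47.7 kcal/mol, and the exo para path, -47.6 kcal/mol, about the same.

One check remains: the barriers at the level that supplied the geometries. There the calculation comes to a 10.2 kcal/mol barrier in electronic energy above the separated molecules at B3LYP-D3(BJ)/def2-SVP in the gas phase on the exo para path and a 9.3 kcal/mol barrier in electronic energy above the separated molecules at B3LYP-D3(BJ)/def2-SVP in the gas phase on the endo meta path. Beside these stand a 10.7 kcal/mol barrier in electronic energy above the separated molecules at B3LYP-D3(BJ)/def2-SVP in the gas phase on the exo meta path and a 9.1 kcal/mol barrier in electronic energy above the separated molecules at B3LYP-D3(BJ)/def2-SVP in the gas phase on the endo para path.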